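The groups on and next to the reacting atoms can be read from the reaction as drawn: `C[Se@@:9](=[O:3])[C:2]1(c2ccccc2)CCC[CH2:1]1>>C[Se:9][OH:3].c1ccc([C:2]2=[CH:1]CCC2)cc1`. The step drawn here, read from left to right, is a selenoxide syn elimination. The reactant, `C[Se@@:9](=[O:3])[C:2]1(c2ccccc2)CCC[CH2:1]1`, is built on a five-membered carbocycle. Its C2 is a quaternary ring carbon that bears a phenyl group and the selenium atom Se9, and its ring neighbour C1 is a methylene carbon that bears H1 and one further hydrogen. Se9 bears a methyl group, C2 and the oxygen O3, which is drawn with a double bond to selenium and carries no hydrogen. H1 passes from C1 to O3: the H1-O3 bond forms, the H1-C1 bond breaks, and the C2-Se9 bond breaks. In the ring product, `[CH:1]1=[C:2](c2ccccc2)CCC1`, C1-C2 rises to a double bond, with C2 bearing the phenyl group and C1 one hydrogen. The other product, `C[Se:9][OH:3]`, has Se9 bearing the methyl group and O3, which is now joined by a single bond and bears the former H1. Both barriers start from the reactant at its lowest located minimum; B3LYP-D3(BJ)/def2-SVP, gas phase, is the level of geometries, harmonic frequencies and energies alike; in this class one molecule passes through the saddle point. No vibration is ever at rest; what all of them keep at absolute zero is the zero-point energy, and its change enters the barrier. This step's barrier is 13.7 kcal/mol in electronic energy and 10.6 kcal/mol with zero-point energy: a correction of -3.1 kcal/mol. In the 158 steps counted for this class the median correction is -3.6 kcal/mol, four in five from -3.9 kcal/mol to -3.1 kcal/mol; this step's correction lies at the upper end of that range. An estimate for a further step of the class: its electronic barrier with 3.6 kcal/mol taken off, give or take 0.5 kcal/mol; at least four counted steps in five bear that out. Here: 10.1 kcal/mol with the median correction, 10.6 kcal/mol by the calculation: 0.5 kcal/mol apart, inside the margin. B3LYP-D3(BJ)/def2-SVP puts this step's electronic barrier too low: on the same geometries ωB97M-V/def2-TZVP gives 24.1 kcal/mol.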